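Question: how high is the barrier of the cycloaddition of `COc1ccco1` with `C=CC(N)=O`, and what does that figure depend on?

Read the structures as drawn. In `CO[c:5]1o[cH:7][cH:2][cH:6]1` a five-membered ring holds one oxygen atom, which is bonded to both C5 and C7. C5 carries a methoxy group, while C7, C2 and C6 each carry a hydrogen. In `NC(=O)[CH:1]=[CH2:8]` the carbon C1 bears the amide group and C8 is a plain methylene end. The bonds C5-C8 and C7-C1 form. C6-C2 rises to a double bond, whereas C5-C6, C2-C7 and C8-C1 each drop to a single bond. The reacting atoms form a ring of six atoms at the transition state, and the path treated is the exo one, with the amide carbonyl group s-cis to the C8-C1 double bond, leading to `CO[C@]12C=C[C@H](O1)[C@H](C(N)=O)C2`.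

The forecaster reasoned that the methoxy group on the ring would ease reaction with the amide-bearing alkene. It reasoned that the amide would help only weakly. The forecaster thought that the ring would be reluctant to give up its stabilisation, so it expected the product to be weakly bound. The forecaster argued that leaving entropy out of the comparison would help the reaction energy.

Now the convention for every energy below: barriers are counted from the separated molecules; unless something else is named they are given in electronic energy, in the gas phase, at ωB97M-V/def2-TZVP//B3LYP-D3(BJ)/def2-SVP. For this saddle point the calculation finds a barrier in electronic energy above the separated molecules at ωB97M-V/def2-TZVP//B3LYP-D3(BJ)/def2-SVP in the gas phase that comes to 17.7 kcal/mol. On the barrier, the blind forecast of 18.0 kcal/mol for the barrier in electronic energy above the separated molecules at ωB97M-V/def2-TZVP//B3LYP-D3(BJ)/def2-SVP in the gas phase was 0.3 kcal/mol too high, which counts as a hit. The product side shows a reaction energy in electronic energy between the separate, relaxed molecules of the two sides at ωB97M-V/def2-TZVP//B3LYP-D3(BJ)/def2-SVP in the gas phase that comes to -16.5 kcal/mol. The blind forecast of -9.0 kcal/mol for the reaction energy in electronic energy between the separate, relaxed molecules of the two sides at ωB97M-V/def2-TZVP//B3LYP-D3(BJ)/def2-SVP in the gas phase was 7.5 kcal/mol too high.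

The same saddle point can be quoted otherwise, and the level of theory is what varies here: on the geometries optimised at B3LYP-D3(BJ)/def2-SVP, the saddle point's and those of the minima on both sides, the barrier in electronic energy above the separated molecules in the gas phase comes to 14.0 kcal/mol at B3LYP-D3(BJ)/def2-SVP, 13.2 kcal/mol at B3LYP-D3(BJ)/6-31G(d), 13.8 kcal/mol at PBE0-D3(BJ)/def2-TZVP, 16.2 kcal/mol at ωB97X-D/def2-SVP and 17.7 kcal/mol at ωB97M-V/def2-TZVP. Each level can then be held against that of the geometry. Set against B3LYP-D3(BJ)/def2-SVP, B3LYP-D3(BJ)/6-31G(d)//B3LYP-D3(BJ)/def2-SVP moves the barrier, counted from the separated molecules, by 0.8 kcal/mol, which counts as about the same, both in electronic energy in the gas phase. Set against B3LYP-D3(BJ)/def2-SVP, PBE0-D3(BJ)/def2-TZVP//B3LYP-D3(BJ)/def2-SVP moves the barrier, counted from the separated molecules, by 0.2 kcal/mol, which counts as about the same, both in electronic energy in the gas phase. Set against B3LYP-D3(BJ)/def2-SVP, ωB97X-D/def2-SVP//B3LYP-D3(BJ)/def2-SVP raises the barrier, counted from the separated molecules, by 2.2 kcal/mol, both in electronic energy in the gas phase.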